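`CO[C:8]([O:1][CH2:7][C:6](c1cccc(F)c1)=[CH2:2])=[S:3]`

Which bonds have to be made and broken, S3-C2 and O1-C7, in `CO[C:8]([O:1][CH2:7][C:6](c1cccc(F)c1)=[CH2:2])=[S:3]>>CO[C:8](=[O:1])[S:3][CH2:2][C:6](c1cccc(F)c1)=[CH2:7]`? The step drawn here, read from left to right, is a [3,3] rearrangement of an O-allylic thiono compound to the S-allylic thiolo compound, drawn as one step.

What is the molecule on the left, `[CH2:2]=[C:6]([CH2:7][O:1][C:8](=[S:3])OC)c1cccc(F)c1`? Its carbon C8 carries a methoxy group, a double bond to S3 and a single bond to O1. O1 links on to the methylene carbon C7, C7 is joined to C6, and C6 carries a meta-fluorophenyl ring and a double bond to the methylene end C2.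

What is the molecule on the right, `[CH2:7]=[C:6]([CH2:2][S:3][C:8](=[O:1])OC)c1cccc(F)c1`? Here C8 carries a methoxy group, a double bond to O1 and a single bond to S3. S3 links on to the methylene carbon C2, C2 is joined to C6, and C6 carries a meta-fluorophenyl ring and a double bond to the methylene end C7.

What becomes of each bond between the labelled atoms? S3-C2 is the new bond, joining sulfur to the carbon that is the alkene end on the left. O1-C7 is lost. C8-O1 rises to a double bond, and S3-C8 drops to a single bond. C7-C6 rises to a double bond, and C6-C2 drops to a single bond.

What sits on the carbons of the reacting chain? C2 and C7 each bear two hydrogens and no other substituent. C6 bears no hydrogen; its substituent is the aryl ring, whose fluorine stands meta to the ring carbon attached to C6.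

The two levels differ in how the energy is computed, not in the structures: the geometries are those of B3LYP-D3(BJ)/def2-SVP; by reaction energy is meant the difference between the reactant and the product, each at its lowest located minimum; the energies are electronic, in the gas phase. For this step the calculation gives a reaction energy of -18.3 kcal/mol at M06-2X/def2-TZVP and of -20.0 kcal/mol at ωB97M-V/def2-TZVP; that is a shift of -1.7 kcal/mol. Among the 344 steps counted for this class, the median shift is -1.4 kcal/mol and eight of ten fall between -1.8 kcal/mol and -1.1 kcal/mol; among those counted, this step lies inside that span. For a further step in this class, the class's rule gives that step's reaction energy at ωB97M-V/def2-TZVP as the one at M06-2X/def2-TZVP less 1.4 kcal/mol, allowing 0.4 kcal/mol (how far that span reaches from its median); what the margin covers is the shift's spread among the counted steps, not the error of either level. Worked on this step, -18.3 kcal/mol less 1.4 kcal/mol makes -19.7 kcal/mol, where ωB97M-V/def2-TZVP gives -20.0 kcal/mol, a gap of 0.3 kcal/mol, inside the margin.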